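`O=[N+]([O-])/[CH:3]=[CH:6]/[CH:4]=[CH2:2].CCC(=O)/[CH:7]=[CH:5]\C`

The bonds to make are C2-C5 and C3-C7, and you can read them straight off the step on the board: `O=[N+]([O-])/[CH:3]=[CH:6]/[CH:4]=[CH2:2].CCC(=O)/[CH:7]=[CH:5]\C>>CCC(=O)[C@H:7]1[C@@H:3]([N+](=O)[O-])[CH:6]=[CH:4][CH2:2][C@H:5]1C`. What has to give way so that they can close? No bond breaks outright. C2-C4 drops to a single bond, C6-C3 drops to a single bond, C5-C7 drops to a single bond, and C4-C6 rises to a double bond. Walk around the product and you meet C2, C4, C6, C3, C7 and C5, a ring of six carbons. C3 carries the nitro group, C7 the propanoyl group and C5 the methyl group.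

The step drawn here, read from left to right, is a Diels-Alder reaction.

The saddle point we are discussing is endo, with the propanoyl group as reference, and has that group's carbonyl s-cis to the reacting C5-C7 double bond. So what do you want to know about it? How high is the barrier? Does that figure stay put when you change the kind of energy? And what happens when you change the method on the same geometries?

Here the level is ωB97M-V/def2-TZVP//B3LYP-D3(BJ)/def2-SVP in the gas phase, energies are told in electronic energy and a barrier is measured from the separated molecules, save where something else is named. Our starting point is a barrier of 17.3 kcal/mol in electronic energy above the separated molecules at ωB97M-V/def2-TZVP//B3LYP-D3(BJ)/def2-SVP in the gas phase.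

Now walk through the kinds of energy. Zero-point energy is the vibrational energy that a molecule keeps even in its lowest state. With that term included, the calculation places the step at a barrier of 19.5 kcal/mol in electronic energy with zero-point energy above the separated molecules at ωB97M-V/def2-TZVP//B3LYP-D3(BJ)/def2-SVP in the gas phase. Next on the walk comes a barrier of 18.5 kcal/mol in enthalpy above the separated molecules at ωB97M-V/def2-TZVP//B3LYP-D3(BJ)/def2-SVP in the gas phase.

And free energy? The harmonic treatment yields a barrier of 34.0 kcal/mol in free energy (harmonic, 1 atm) above the separated molecules at ωB97M-V/def2-TZVP//B3LYP-D3(BJ)/def2-SVP in the gas phase. Switch the standard state and you find a barrier of 32.1 kcal/mol in free energy (harmonic, 1 M) above the separated molecules at ωB97M-V/def2-TZVP//B3LYP-D3(BJ)/def2-SVP in the gas phase. What about the low modes? Their treatment yields a barrier of 34.3 kcal/mol in free energy (low modes after Grimme, 1 atm) above the separated molecules at ωB97M-V/def2-TZVP//B3LYP-D3(BJ)/def2-SVP in the gas phase. At the other standard state you have a barrier of 32.4 kcal/mol in free energy (low modes after Grimme, 1 M) above the separated molecules at ωB97M-V/def2-TZVP//B3LYP-D3(BJ)/def2-SVP in the gas phase. How does the move to free energy look at the method that supplied the geometries? At B3LYP-D3(BJ)/def2-SVP in the gas phase, free energy (harmonic, 1 atm) in place of electronic energy raises the barrier, counted from the separated molecules, by 16.7 kcal/mol.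

Now hold the structures still and change the method. Keeping the structures of the saddle point and of the minima on both sides as B3LYP-D3(BJ)/def2-SVP gave them, the barrier in electronic energy above the separated molecules in the gas phase is 9.8 kcal/mol at B3LYP-D3(BJ)/def2-SVP, 8.6 kcal/mol at PBE0-D3(BJ)/def2-SVP, 16.7 kcal/mol at ωB97X-D/6-311+G(d,p) and 17.3 kcal/mol at ωB97M-V/def2-TZVP. What does each switch do against the method of the geometries? From B3LYP-D3(BJ)/def2-SVP to PBE0-D3(BJ)/def2-SVP//B3LYP-D3(BJ)/def2-SVP the barrier, counted from the separated molecules, falls by 1.2 kcal/mol; both barriers are in electronic energy in the gas phase. For the second comparison, from B3LYP-D3(BJ)/def2-SVP to ωB97X-D/6-311+G(d,p)//B3LYP-D3(BJ)/def2-SVP the barrier, counted from the separated molecules, rises by 6.9 kcal/mol; both barriers are in electronic energy in the gas phase.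

Where does the step lead? The step has a reaction energy of -39.3 kcal/mol in electronic energy between the minima at the two ends of the path at ωB97M-V/def2-TZVP//B3LYP-D3(BJ)/def2-SVP in the gas phase. The same path shows a reaction energy of -35.3 kcal/mol in electronic energy between the minima at the two ends of the path at B3LYP-D3(BJ)/def2-SVP in the gas phase.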